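The question is what the step `Br[c:2]1[cH:9][cH:4]o[cH:1]1.C1CC1[CH:6]=[O:7]>>Br[C:2]1=[CH:9][C@H:4]2O[C@@H:1]1[O:7][C@@H:6]2C1CC1` does to its two molecules, and what barrier it carries. In the furan `Br[c:2]1[cH:9][cH:4]o[cH:1]1`, C1 and C4 flank the ring oxygen and each bears one hydrogen; bromine sits on C2, next to C1, and C9 lies between C2 and C4. In the aldehyde `[O:7]=[CH:6]C1CC1`, C6 bears one hydrogen and the cyclopropyl group, and a double bond joins it to O7. As drawn, from left to right, this step is a hetero-Diels-Alder reaction of a diene with a heterodienophile. The furan is the diene, with C1 and C4 as its ends, and the C6-O7 double bond of the aldehyde is the heterodienophile. Two bonds form: C4-C6 joins one diene end to the aldehyde carbon, and C1-O7 joins the other end to the aldehyde oxygen. C6-O7 drops to a single bond, C4-C9 and C2-C1 each drop to a single bond, and C9-C2 rises to a double bond. In the product `Br[C:2]1=[CH:9][C@H:4]2O[C@@H:1]1[O:7][C@@H:6]2C1CC1`, the new link through C6 and O7 bridges C1 and C4. C1 now bears the ring oxygen, O7 and its hydrogen; C4 bears the ring oxygen, C6 and its hydrogen; C6 bears O7, C4, the cyclopropyl group and its hydrogen. In this class two molecules meet at the saddle point; its barriers here are measured from the separated molecules, at B3LYP-D3(BJ)/def2-SVP, on that level's own geometries and harmonic frequencies, each gas ideal at 1 atm, 298.15 K. Zero-point energy, thermal enthalpy and entropy all change on the way up; the first two changes, and minus the temperature times the third, make the electronic barrier a free energy of activation. This step's barrier: 27.4 kcal/mol in electronic energy, 42.0 kcal/mol in free energy; the correction is +14.6 kcal/mol. By itself the entropy term is +13.9 kcal/mol: two molecules that moved freely are one unit at the saddle point, and that motion is now vibration. +15.1 kcal/mol is the median correction over 630 of the class's steps, and +14.2 kcal/mol to +15.9 kcal/mol holds four in five of them; the step told here lies inside that range. The rule to carry over: electronic barrier plus 15.1 kcal/mol gives the barrier in free energy, within 0.9 kcal/mol for at least four in five counted steps. Here: 27.4 kcal/mol plus 15.1 kcal/mol makes 42.5 kcal/mol, against 42.0 kcal/mol computed: 0.5 kcal/mol apart, inside the margin.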